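`C[SiH:8](C)[CH2:3][C:6](c1ccc(C#N)cc1)=[O:9]>>C[SiH:8](C)[O:9][C:6](c1ccc(C#N)cc1)=[CH2:3]` is the 4-cyanophenyl member, `C[SiH:8](C)[CH2:3][CH:6]=[O:9]>>C[SiH:8](C)[O:9][CH:6]=[CH2:3]` the hydrogen member. One class holds both reactions shown: taken from left to right as drawn, either one is a 1,3-shift of a silyl group from carbon to oxygen.

Same in both: the chain of reacting atoms. Si8 carries two methyl groups and one hydrogen, and on the left-hand side it is bonded to the methylene carbon C3, which is bonded to C6, and C6 is double-bonded to O9. Each left-hand side is a carbonyl compound with a silyl group on the carbon next to the carbonyl carbon: a ketone in the 4-cyanophenyl member, an aldehyde in the hydrogen member. Each right-hand side is an ether: Si8 is bonded to O9, O9 to C6, and C6 to C3, now a terminal methylene end. Bond changes, the same for both: Si8-O9 forms and Si8-C3 breaks. C3-C6 rises to a double bond and C6-O9 drops to a single bond. What differs between the members is the group on C6, and it stays on C6 on both sides. C6 is an atom whose bonds change, and the group sits directly on it: a hydrogen in the hydrogen member, in the 4-cyanophenyl member a benzene ring joined through one ring carbon. That ring's cyano group stands at the para position, away from the atoms whose bonds change.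

Reaction energies are ranked with their signs, the more negative being the lower, and not ranked at 1.0 kcal/mol or less apart; what is compared throughout is the electronic reaction energy at B3LYP-D3(BJ)/def2-SVP; the four numbers rest on the structures optimised in the gas phase; one definition serves both members: right-hand side less left-hand side, taken between the reactant and the product, each at its lowest located minimum. The reaction energies in the gas phase are -7.7 kcal/mol (the 4-cyanophenyl member) and -9.5 kcal/mol (the hydrogen member), so that the hydrogen member lies 1.8 kcal/mol lower. In a conductor-like polarizable continuum model of acetonitrile, -6.0 kcal/mol is computed as the reaction energy of the 4-cyanophenyl member, -7.6 kcal/mol as that of the hydrogen member: a difference of 1.6 kcal/mol, and the hydrogen member lies lower. Run the hydrogen member's reaction forwards and the 4-cyanophenyl member's backwards, on paper: the energy of that exchange is the hydrogen member's reaction energy less the 4-cyanophenyl member's. Putting the conductor-like model of acetonitrile in place of the gas phase shifts the 4-cyanophenyl member's reaction energy by +1.7 kcal/mol and the hydrogen member's by +1.9 kcal/mol; that takes the difference from -1.8 kcal/mol to -1.6 kcal/mol: a change of 0.2 kcal/mol. From 185 reactions of this class 196 pairs were formed and counted: a pair's difference changes by a median of 0.4 kcal/mol, against 1.9 kcal/mol for a reaction energy alone, both as sizes; in eight pairs out of ten the change is 0.7 kcal/mol or less; 145 pairs can be ranked in the gas phase, and in the conductor-like model of acetonitrile the ranking is unchanged in 135, reversed in none and lost, as too close, in 10; that count includes this pair. Looking ahead to the next pair of this class, the difference in the conductor-like model of acetonitrile can be put equal to the one in the gas phase, a rule that is off by 0.7 kcal/mol or less eight times out of ten; of the 145 ranked pairs the ranking survives in 135; the 0.4 kcal/mol of a difference compares with 1.9 kcal/mol for a reaction energy on its own: at least double; what is measured is the change of medium, not the error of the continuum model. In this pair the difference changes by 0.2 kcal/mol, within the rule's 0.7 kcal/mol; and the hydrogen member keeps the lower reaction energy from the gas phase to the conductor-like model of acetonitrile.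

How often such an estimate holds was counted on some computed cases of the class; for further cases it may hold less often.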